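`CC(=O)[C:7](C)=[N+:9]=[N-:2].C[C:8]#[C:1]c1cccnc1`

C7, one end of the diazo unit in the diazo ketone `CC(=O)[C:7](C)=[N+:9]=[N-:2]`, carries an acetyl group and a methyl group, and N2 stands at the other end. The change sits on the alkyne. In `C[C:8]#[C:1]c1cccnc1` C1 carries a 3-pyridyl ring directly and C8 carries a methyl group; in `COC(=O)C[C:1]#[C:8]C` C8 again carries a methyl group, and C1 carries a (methoxycarbonyl)methyl group, its ester one methylene away from C1. The partners meet as drawn in `CC(=O)[C:7](C)=[N+:9]=[N-:2].C[C:8]#[C:1]c1cccnc1>>CC(=O)[C@@:7]1(C)[N:9]=[N:2][C:8](C)=[C:1]1c1cccnc1`: C7-C1 forms, N2-C8 forms, and a ring of five atoms closes. The group that differs sits directly on an atom that gains a bond.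

The forecaster reasoned that the acetyl group would pull electron density out of the diazo carbon. Such an electron-poor dipole should pair best with an alkyne whose filled orbitals lie high. The forecaster judged the ester-bearing alkyne to be a poor partner, since its ester would be cut off from the triple bond by a saturated carbon. The pyridine ring on C1 should raise those filled orbitals by conjugation and should stabilise the forming bond at C1 by delocalisation into the ring. The forecaster expected the 3-pyridyl member to have the lower barrier, and it guessed a figure for the gap.

Here the level is ωB97M-V/def2-TZVP//B3LYP-D3(BJ)/def2-SVP in the gas phase, energies are told in electronic energy and a barrier is measured from the separated molecules, save where something else is named. The blind forecast that the 3-pyridyl member would have the lower barrier does not hold: the barrier in electronic energy above the separated molecules at ωB97M-V/def2-TZVP//B3LYP-D3(BJ)/def2-SVP in the gas phase for the 3-pyridyl member, 17.6 kcal/mol, is higher than that for the (methoxycarbonyl)methyl member, 15.7 kcal/mol. As for the size of the gap, the blind forecast of 2.0 kcal/mol for the gap by which the 3-pyridyl member would lie below the other, both barriers taken in electronic energy above the separated molecules at ωB97M-V/def2-TZVP//B3LYP-D3(BJ)/def2-SVP in the gas phase, came out 3.9 kcal/mol too large. In the calculation, the barrier in electronic energy above the separated molecules at ωB97M-V/def2-TZVP//B3LYP-D3(BJ)/def2-SVP in the gas phase of the 3-pyridyl member lies 1.9 kcal/mol above that of the (methoxycarbonyl)methyl member.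

The group that differs stands on C1. The bond to ask about next is C7-C1, and then N2-C8. The bond orders are of Wiberg's kind, in the IAO basis, at B3LYP-D3(BJ)/def2-SVP. The two members are about the same in the mean share of their change in bond order that the two forming bonds have made, the share of its change in bond order that C7-C1 has made and the share of its change in bond order that N2-C8 has made, all at the transition state. How evenly do the two forming bonds change? The synchronicity at the transition state of the 3-pyridyl member, 0.91, is smaller than that at the transition state of the (methoxycarbonyl)methyl member, 0.99. The transition state is early in both members. The path ends at the products `CC(=O)[C@@]1(C)N=NC(C)=C1c1cccnc1` and `COC(=O)CC1=C(C)N=N[C@]1(C)C(C)=O`, and the reaction energy in electronic energy between the separate, relaxed molecules of the two sides at ωB97M-V/def2-TZVP//B3LYP-D3(BJ)/def2-SVP in the gas phase for the (methoxycarbonyl)methyl member, -53.5 kcal/mol, is lower than that for the 3-pyridyl member, -49.0 kcal/mol. The geometry step has energies of its own: the barrier in electronic energy above the separated molecules at B3LYP-D3(BJ)/def2-SVP in the gas phase for the (methoxycarbonyl)methyl member, 11.1 kcal/mol, is lower than that for the 3-pyridyl member, 13.6 kcal/mol.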